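As drawn, the reactant `CC(C)[C-:4]([CH:6]=[CH2:2])[N+:9]#[C:1]C` carries an isopropyl group and a vinyl group on C4 and a methyl group on C1, and the product is `CC(C)[C:4]1=[CH:6][CH2:2][C:1](C)=[N:9]1`. As drawn, from left to right, this step is a 1,5-electrocyclisation of a C-vinyl nitrile ylide. C4 bears the formal negative charge of the reactant. Its neighbour N9 bears the formal positive charge and belongs to a nitrogen-carbon triple bond, whose carbon is C1. The vinyl group on C4 consists of C6, which carries one hydrogen, and the terminal methylene carbon C2, which carries two. Five heavy atoms therefore form an open chain, running from C2 through C6, C4 and N9 to C1. The isopropyl group stays on C4 and the methyl group stays on C1, and each hydrogen stays on its carbon, so the change is confined to the bonds of this chain. C1-C2 forms between the two ends of the chain. C6-C2 drops to a single bond, and C4-C6 rises to a double bond. The product holds a new ring of five atoms: C1, C2, C6, C4 and N9. In that ring, C2 is a methylene group between C1 and C6, C1 bears the methyl group and a carbon-nitrogen double bond, and C4 bears the isopropyl group. The product carries neither of the formal charges of the reactant. Gas phase, electronic energies, barriers from the reactant at its lowest located minimum; the geometries come from B3LYP-D3(BJ)/def2-SVP. 12.9 kcal/mol at M06-2X/def2-TZVP, 9.7 kcal/mol at ωB97M-V/def2-TZVP: this step's barrier moves by -3.2 kcal/mol between the two. In its class, 65 steps computed alike, the same change comes to -2.8 kcal/mol in the median and to between -3.2 kcal/mol and -2.6 kcal/mol in eight of ten: this step lies at the lower edge of that span. Add the class's median to a barrier at M06-2X/def2-TZVP: in eight of ten or more of these steps the sum lay within 0.4 kcal/mol of the barrier at ωB97M-V/def2-TZVP; on a next step of the class allow for as much. On this step itself 12.9 kcal/mol with the median added gives 10.1 kcal/mol, 0.4 kcal/mol from the 9.7 kcal/mol at ωB97M-V/def2-TZVP: within that allowance; taken as it is, the barrier at M06-2X/def2-TZVP misses that at ωB97M-V/def2-TZVP by 3.2 kcal/mol; this step is itself among the 65 steps counted.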